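Notes on a pair, the methylthio member and then the methyl member: `CS/[CH:8]=[CH:7]/[CH:2]=[CH2:6].CN(C)C(=O)[CH:1]=[CH2:4]>>CS[C@H:8]1[CH:7]=[CH:2][CH2:6][C@H:1](C(=O)N(C)C)[CH2:4]1` and `C/[CH:8]=[CH:7]/[CH:2]=[CH2:6].CN(C)C(=O)[CH:1]=[CH2:4]>>CN(C)C(=O)[C@H:1]1[CH2:6][CH:2]=[CH:7][C@H:8](C)[CH2:4]1`. The pair shown is made of two reactions of a single class: from left to right as drawn, a Diels-Alder reaction each time.

Same in both: the partner with the dimethylcarbamoyl group on C1, whose C1-C4 double bond ends in the methylene carbon C4. Beside it on the left-hand side stands a chain of four carbons, C6, C2, C7 and C8, drawn with double bonds at C6-C2 and C7-C8 and a single bond at C2-C7. C6 is a methylene end. The right-hand side of each reaction is one molecule with a ring of six carbons: C1, C6, C2, C7, C8, C4. Two bonds form, C6-C1 and C8-C4, and they close that ring. C1-C4, C6-C2 and C7-C8 each drop to a single bond, and C2-C7 rises to a double bond. The changed group is the one on C8: a methylthio group, bound through sulfur, in the methylthio member, and a methyl group in the methyl member. On the left-hand side it sits on C8, the other end of the chain from C6, directly on an atom whose bonds change. On the right-hand side it sits on the ring carbon C8, which carries the new bond to C4; C4 lies between C8 and C1.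

Lower means more negative or less positive, and a lower member is named only where the two differ by more than 1.0 kcal/mol; the four reaction energies are electronic energies, computed for the gas phase; the four numbers rest on the structures optimised at B3LYP-D3(BJ)/def2-SVP; for both members the reaction energy is taken between the separate, relaxed molecules of the two sides, right-hand side less left-hand side. The methylthio member's reaction energy at B3LYP-D3(BJ)/def2-SVP amounts to -45.3 kcal/mol, the methyl member's to -44.2 kcal/mol, so that the methylthio member lies 1.1 kcal/mol lower. The methylthio member has a reaction energy of -37.3 kcal/mol at B3LYP-D3(BJ)/def2-TZVP, the methyl member one of -36.8 kcal/mol: too close to call, the difference being 0.5 kcal/mol. Subtracting the methylthio member's reaction energy from the methyl member's gives the energy of a formal exchange: the methyl member's reaction forwards, the methylthio member's backwards. The step from B3LYP-D3(BJ)/def2-SVP to B3LYP-D3(BJ)/def2-TZVP changes the reaction energy of the methylthio member by +8.0 kcal/mol and that of the methyl member by +7.4 kcal/mol; the difference between the two changes by 0.6 kcal/mol, from +1.1 kcal/mol to +0.5 kcal/mol. From 3,825 reactions of this class 3,580 pairs were formed and counted: a reaction energy shifts by 7.7 kcal/mol in the median, a difference by 0.4 kcal/mol (sizes only); eight in ten differences change by 0.9 kcal/mol at most; of 2,304 pairs with a lower member at B3LYP-D3(BJ)/def2-SVP, that member is still the lower at B3LYP-D3(BJ)/def2-TZVP in 2,049, the other one in 27, and the call is too close in 228; this pair was itself counted. On a further pair from this class, estimate the difference at B3LYP-D3(BJ)/def2-TZVP by the one at B3LYP-D3(BJ)/def2-SVP; eight times out of ten the two lie within 0.9 kcal/mol; the lower member stays the lower in 2,049 of 2,304 pairs that can be ranked; single reaction energies are shifted at least twice as much, 7.7 kcal/mol against 0.4 kcal/mol in the median; agreement between the two settings is counted; the accuracy of either level is a separate matter. The rule, applied to this pair, misses by 0.6 kcal/mol, within the 0.9 kcal/mol allowed; and a ranking is possible at B3LYP-D3(BJ)/def2-SVP (the methylthio member lower) but not at B3LYP-D3(BJ)/def2-TZVP.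

How often such an estimate holds was counted on some computed cases of the class; for further cases it may hold less often.

For steps of this kind the more reliable ωB97M-V/def2-TZVP puts the reaction energy about 10 kcal/mol lower than B3LYP-D3(BJ)/def2-TZVP does.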